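In the substrate, `CN(C)C1CCN(C(=O)Cn2c([C:3]#[CH:1])c(C3CCCCC3)c3ccc(C(=O)O)cc32)CC1`, C3 is the inner carbon of the triple bond and C1 the terminal one, which bears a hydrogen. C3 sits on an indole ring, on the carbon between the ring nitrogen and the carbon that carries a cyclohexyl group. The ring nitrogen bears a methylene group joined to an amide carbonyl. In the cyclohexyl azide, `C1CCC([N:6]=[N+:2]=[N-:4])CC1`, N6 carries the cyclohexyl ring, N2 is the central nitrogen and N4 the terminal one.

What has to form? The product is `CN(C)C1CCN(C(=O)Cn2c(-[c:3]3[cH:1][n:6](C4CCCCC4)[n:2][n:4]3)c(C3CCCCC3)c3ccc(C(=O)O)cc32)CC1`. The bonds that form are C1-N6 and C3-N4, and they close the triazole ring, in which C1 keeps its hydrogen and C3 keeps the indole. Read left to right, the step is a cycloaddition of an azide to a terminal alkyne that gives the 1,4-triazole.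

What can be foreseen from these drawings? The forecaster had the drawings, the bonds that change, the method and the questions, and no number. The forecaster reasoned that the azide would have to bend from its nearly linear shape and that the alkyne would have to bend at both carbons. It judged that this bending would be the main cost of the barrier. The forecaster argued that the indole would shift the barrier only slightly.

Which forming bond should be the shorter? The forecaster expected C1-N6 to be the shorter one. It reasoned that C1 would be the unhindered terminal carbon and that the indole donor would push electron density towards it. The forecaster expected C3-N4 to be the longer one, with the indole on C3 flanked by the cyclohexyl group and the substituted ring nitrogen. The origin of both energies and geometries is OrbMol v2, which is a neural network potential. The potential imitates ωB97M-V/def2-TZVPD. Geometries and energies both include a correction from a small network trained on like steps at the potential's target DFT level.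

How far apart are the reacting atoms at the saddle point? The optimised structure has 2.08 Å for C1-N6 and 2.18 Å for C3-N4 in the transition structure. The forecast of 2.08 Å for C1-N6 proved right to the printed digit. The guess of 2.24 Å for C3-N4 proved 0.06 Å too long.

How much bonding do those distances carry? Charges and Wiberg bond orders are from GFN2-xTB. The forming bonds show a bond order of 0.29 for C1-N6 in the transition state and a bond order of 0.24 for C3-N4. Among the bonds of the two partners, the same structure has a bond order of 2.51 for C1-C3, a bond order of 1.49 for N6-N2 and a bond order of 2.06 for N2-N4.

How high does the barrier lie? Gas-phase electronic energy is meant, counted from the partners' complex. For this step the computation finds a barrier of 26.6 kcal/mol. The blind forecast of 23.0 kcal/mol for the barrier proved 3.6 kcal/mol too low. The start is one located arrangement of the partners, in one conformer, which need not be the lowest.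

Where does the step finish? The triazole ring of the product has C1-N6 measuring 1.34 Å in the path's last minimum and a C3-N4 distance of 1.36 Å in the path's last minimum. For the step as a whole, the calculation gives an energy of reaction of -70.3 kcal/mol from start to end of the path.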